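Bonds to make and break, by label, in `[CH3:4][OH:1].COC(=O)c1ccc([C:8](C(F)F)=[O:6])cc1>>[CH2:4]=[O:1].COC(=O)c1ccc([C@H:8](C(F)F)[OH:6])cc1`: H4-C8 and H1-O6 form, H4-C4 and O1-H1 break. The step drawn here, read from left to right, is an uncatalysed transfer of two hydrogens from an alcohol to a carbonyl group. The alcohol is methanol, `[CH3:4][OH:1]`. Its carbon C4 bears three hydrogens, H4 among them, and is joined by a single bond to O1, and O1 bears H1. The carbonyl partner is `COC(=O)c1ccc([C:8](=[O:6])C(F)F)cc1`, a benzene ring with two groups para to each other. One of them is a methyl ester, and none of its atoms carries a label or appears among the bonds that change. The other is a ketone. Its carbon C8 is joined to the ring, to a difluoromethyl group and, by a double bond, to O6. The difluoromethyl carbon bears two fluorines and one hydrogen, while C8 and O6 bear no hydrogen as drawn. Both hydrogens leave methanol and both land on the ketone: H4 passes from carbon C4 to carbon C8, and H1 passes from oxygen O1 to oxygen O6. C4-O1 rises to a double bond, and C8-O6 drops to a single bond. One product is formaldehyde, `[CH2:4]=[O:1]`, with the two remaining hydrogens on C4. The other is the secondary alcohol `COC(=O)c1ccc([C@@H:8]([OH:6])C(F)F)cc1`, in which C8 has gained H4 and O6 has gained H1. C8 now bears four different groups and is drawn as a stereocentre, which neither reactant has. On geometries from B3LYP-D3(BJ)/def2-SVP throughout: electronic energies in the gas phase, with barriers from the separated molecules. This step's barrier is 21.5 kcal/mol at B3LYP-D3(BJ)/def2-SVP and 30.6 kcal/mol at ωB97M-V/def2-TZVP: it moves by +9.1 kcal/mol. For that change the class's median is +9.0 kcal/mol over 38 steps computed alike; eight of ten lie between +8.6 kcal/mol and +10.0 kcal/mol; this step lies inside that span. What to allow for on a next step of this class computed alike: 1.0 kcal/mol around the barrier at B3LYP-D3(BJ)/def2-SVP with the class's median added, as in eight of ten or more of these steps. For this step the sum is 30.5 kcal/mol and the barrier at ωB97M-V/def2-TZVP 30.6 kcal/mol: 0.1 kcal/mol apart, within the allowance.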